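`C[C:5](=[O:6])/[CH:1]=[C:8](/C1CCC1)[CH3:3]`

The bonds to make and break: H3-O6 forms and H3-C3 breaks, in `C[C:5](=[O:6])/[CH:1]=[C:8](/C1CCC1)[CH3:3]>>C/[C:5]([OH:6])=[CH:1]/[C:8](C1CCC1)=[CH2:3]`. As drawn, from left to right, this step is a [1,5] sigmatropic shift of hydrogen from a methyl group, cis to the carbonyl group, to the oxygen of an enone or enal, giving a dienol. Reading the left side, the reactant is an enone. C5 is the carbonyl carbon: it carries a methyl group, is double-bonded to O6, and is joined to C1. C1 has one hydrogen of its own and is double-bonded to C8. C8 has no hydrogen at all; it bears a cyclobutyl ring, four carbons, and the methyl carbon C3. H3 is one of the three hydrogens on C3. The chain linking the two ends of the shift runs C3, C8, C1, C5, O6. Along that chain, C3-C8 rises to a double bond and C1-C5 rises to a double bond; C8-C1 drops to a single bond and C5-O6 drops to a single bond. New on the right: O6 bears the former H3 as a hydroxyl group, C5 carries that hydroxyl group beside its methyl group, and C3 is a methylene end with two hydrogens. One level throughout, B3LYP-D3(BJ)/def2-SVP, gas phase, geometries and harmonic frequencies included; in this class one molecule passes through the saddle point; each barrier is taken from the reactant at its lowest located minimum. At absolute zero the vibrations still hold energy, the zero-point energy; its change up to the saddle point corrects the electronic barrier. For this step the calculation gives 28.0 kcal/mol in electronic energy and 25.4 kcal/mol with zero-point energy: its correction is -2.6 kcal/mol. Among 225 steps of this class the correction runs from -2.8 kcal/mol to -2.5 kcal/mol in four cases of five, with -2.6 kcal/mol as its median; the step told here lies inside that range. With 2.6 kcal/mol taken off, the electronic barrier met the barrier with zero-point energy within 0.2 kcal/mol in at least four of five counted steps; the same serves for a further step of the class. 28.0 kcal/mol less 2.6 kcal/mol leaves 25.4 kcal/mol; computed: 25.4 kcal/mol; the gap, 0.0 kcal/mol, lies inside the margin.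

How often such an estimate holds was counted on some computed cases of the class; for further cases it may hold less often.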